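`O=[C:2]1[C@@H:11]2[C:6](c3ccccc3)=[CH:4][C@H:9]([O:1]1)[CH:7]=[C:8]2Cl`

Start with what the drawing can tell us. C11 carries the carbonyl carbon C2 and stands next to C6, which bears the phenyl group, and next to C8, which bears the chlorine. C9 carries the ring oxygen O1 and stands next to the two ring carbons C4 and C7, each of which bears a hydrogen. The reaction as drawn is `O=[C:2]1[C@@H:11]2[C:6](c3ccccc3)=[CH:4][C@H:9]([O:1]1)[CH:7]=[C:8]2Cl>>O=[C:2]=[O:1].Cl[c:8]1[cH:11][c:6](-c2ccccc2)[cH:4][cH:9][cH:7]1`. The step drawn here, read from left to right, is a retro-Diels-Alder loss of carbon dioxide from the bicyclic adduct of a 2-pyrone and an alkyne. What has to give way? C11-C2 breaks and C9-O1 breaks, and the bridge of C2 and O1 leaves as carbon dioxide.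

What should the step release? The forecaster reasoned that the six-membered carbon ring would become aromatic and that carbon dioxide would leave as a very stable molecule. It expected a strongly exothermic step. How high should the climb be? The forecaster reasoned that C11-C2 and C9-O1 would have to stretch before the new ring could form. It reasoned that the transition state would gain only part of the ring's stabilisation. The phenyl group and the chlorine should nudge the barrier down a little.

A figure needs a convention first: unless something else is named, an energy here is an electronic energy at ωB97M-V/def2-TZVP on geometries from B3LYP-D3(BJ)/def2-SVP in the gas phase, and a barrier is counted from the reactant at its lowest located minimum. How high, then, is the climb? The calculation finds a barrier in electronic energy above the reactant at its lowest located minimum at ωB97M-V/def2-TZVP//B3LYP-D3(BJ)/def2-SVP in the gas phase that comes to 17.7 kcal/mol. The blind forecast of 27.0 kcal/mol for the barrier in electronic energy above the reactant at its lowest located minimum at ωB97M-V/def2-TZVP//B3LYP-D3(BJ)/def2-SVP in the gas phase was 9.3 kcal/mol too high.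

Is that the only quantity a careful reader needs? Zero-point motion is the first thing to ask about, and with it there is a barrier in electronic energy with zero-point energy above the reactant at its lowest located minimum at ωB97M-V/def2-TZVP//B3LYP-D3(BJ)/def2-SVP in the gas phase that comes to 16.0 kcal/mol. The enthalpy of activation is the heat content of the saddle point minus that of the reactant, with the thermal energy of motion included at the chosen temperature. For that quantity the reaction has a barrier in enthalpy above the reactant at its lowest located minimum at ωB97M-V/def2-TZVP//B3LYP-D3(BJ)/def2-SVP in the gas phase that comes to 16.1 kcal/mol. Free energy comes next, as a barrier in free energy (harmonic, 1 atm) above the reactant at its lowest located minimum at ωB97M-V/def2-TZVP//B3LYP-D3(BJ)/def2-SVP in the gas phase that comes to 16.1 kcal/mol. What of the treatment of the low modes? It yields a barrier in free energy (low modes after Grimme, 1 atm) above the reactant at its lowest located minimum at ωB97M-V/def2-TZVP//B3LYP-D3(BJ)/def2-SVP in the gas phase that comes to 16.0 kcal/mol. The standard state remains to be checked, and the two treatments then give a barrier in free energy (harmonic, 1 M) above the reactant at its lowest located minimum at ωB97M-V/def2-TZVP//B3LYP-D3(BJ)/def2-SVP in the gas phase that comes to 16.1 kcal/mol and a barrier in free energy (low modes after Grimme, 1 M) above the reactant at its lowest located minimum at ωB97M-V/def2-TZVP//B3LYP-D3(BJ)/def2-SVP in the gas phase that comes to 16.0 kcal/mol.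

And the level of theory? Keeping the structures of the saddle point and of the minima on both sides as B3LYP-D3(BJ)/def2-SVP gave them, the barrier in electronic energy above the reactant at its lowest located minimum in the gas phase is 12.9 kcal/mol at B3LYP-D3(BJ)/def2-SVP, 12.2 kcal/mol at B3LYP-D3(BJ)/6-31G(d), 16.6 kcal/mol at PBE0-D3(BJ)/def2-SVP and 17.7 kcal/mol at ωB97M-V/def2-TZVP. Set against the level that supplied the geometries, the first comparison is this: in electronic energy in the gas phase, the change from B3LYP-D3(BJ)/def2-SVP to B3LYP-D3(BJ)/6-31G(d)//B3LYP-D3(BJ)/def2-SVP moves the barrier, counted from the reactant at its lowest located minimum, by 0.7 kcal/mol, which counts as about the same. For the second hybrid functional, in electronic energy in the gas phase, the change from B3LYP-D3(BJ)/def2-SVP to PBE0-D3(BJ)/def2-SVP//B3LYP-D3(BJ)/def2-SVP raises the barrier, counted from the reactant at its lowest located minimum, by 3.7 kcal/mol.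

Where does the step lead? The path ends with a -48.0 kcal/mol reaction energy in electronic energy between the minima at the two ends of the path at ωB97M-V/def2-TZVP//B3LYP-D3(BJ)/def2-SVP in the gas phase. The geometry's own level has a -52.7 kcal/mol reaction energy in electronic energy between the minima at the two ends of the path at B3LYP-D3(BJ)/def2-SVP in the gas phase. The separated products show a -44.4 kcal/mol reaction energy in electronic energy between the separate, relaxed molecules of the two sides at ωB97M-V/def2-TZVP//B3LYP-D3(BJ)/def2-SVP in the gas phase. The blind forecast of -52.0 kcal/mol for the reaction energy in electronic energy between the separate, relaxed molecules of the two sides at ωB97M-V/def2-TZVP//B3LYP-D3(BJ)/def2-SVP in the gas phase was 7.6 kcal/mol too low.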